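`N#CC[C:5]#[N+:7][S-:9].FC(F)(F)Oc1cccc([CH:4]=[O:3])c1`

What happens to the barrier and to the transition state when one group on C5 is exchanged in the ring formation between an aldehyde and a partner built on a carbon, nitrogen and sulfur chain? The single change is that group: cyanomethyl in `N#CCC#[N+][S-]`, trifluoromethyl in `FC(F)(F)C#[N+][S-]`. The aldehyde `O=Cc1cccc(OC(F)(F)F)c1` is the same in both reactions. The cyanomethyl reaction, with its reacting atoms labelled, runs `N#CC[C:5]#[N+:7][S-:9].FC(F)(F)Oc1cccc([CH:4]=[O:3])c1>>N#CC[C:5]1=[N:7][S:9][C@@H:4](c2cccc(OC(F)(F)F)c2)[O:3]1`. Its product `N#CC[C:5]1=[N:7][S:9][C@@H:4](c2cccc(OC(F)(F)F)c2)[O:3]1` holds a five-membered ring, and the trifluoromethyl product `FC(F)(F)Oc1cccc([C@H:4]2[O:3][C:5](C(F)(F)F)=[N:7][S:9]2)c1` holds the same ring. The new bonds are C5-O3 and S9-C4, while C5-N7 drops to a double bond and O3-C4 drops to a single bond. The exchanged group is attached directly to C5, an atom that gains a bond; S9, the atom at the other end of the partner, lies two bonds away from C5, through N7.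

Two things stand open. Does the exchange alter the barrier, and in which direction? Does it reach both new bonds at the transition state, or one of them?

A word on the energies: unless something else is named, an energy here is an electronic energy at ωB97M-V/def2-TZVP on geometries from B3LYP-D3(BJ)/def2-SVP in the gas phase, and a barrier is counted from the complex of the two partners. For the barrier itself, the computed result is that from the cyanomethyl member to the trifluoromethyl member the barrier in electronic energy above the complex of the two partners at ωB97M-V/def2-TZVP//B3LYP-D3(BJ)/def2-SVP in the gas phase goes down by 1.1 kcal/mol, from 11.9 kcal/mol to 10.8 kcal/mol.

Now the two transition states, bond by bond. For the bonds, by bond order is meant the Wiberg bond order in the IAO basis, at B3LYP-D3(BJ)/def2-SVP. Seen whole, the transition state is early in both members. The exchanged group stands on C5. The bond to take up at the start is C5-O3, the new bond at that atom. How far does C5-O3 differ between the two members? Across the pair, the two members are about the same in the C5-O3 distance and the share of its change in bond order that C5-O3 has made, all at the transition state.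

Then comes S9-C4, the new bond at the other end of the partner. How long is it in each member? In the calculation, S9-C4 at the transition state of the trifluoromethyl member, 2.74 Å, is longer than that bond at the transition state of the cyanomethyl member, 2.61 Å. How far has S9-C4 come in bond order? The share of its change in bond order that S9-C4 has made at the transition state of the cyanomethyl member, 36%, is larger than that at the transition state of the trifluoromethyl member, 30%. How do the two new bonds stand against each other inside one member? For the trifluoromethyl case, C5-O3 and S9-C4 are about equally far along at the transition state of the trifluoromethyl member.

Where does each reaction end? The calculation finds that the reaction energy in electronic energy between the minima at the two ends of the path at ωB97M-V/def2-TZVP//B3LYP-D3(BJ)/def2-SVP in the gas phase for the trifluoromethyl member, -36.9 kcal/mol, is lower than that for the cyanomethyl member, -32.3 kcal/mol.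

Does the S9-C4 distance at the transition state go along with the barrier in this pair?

In this pair the lower barrier in electronic energy above the complex of the two partners at ωB97M-V/def2-TZVP//B3LYP-D3(BJ)/def2-SVP in the gas phase goes with the longer S9-C4 distance at the transition state.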